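`COc1cccc([C:4]#[N+:5][C-:1](C)[CH:3]=[CH2:9])c1`

The one bond that has to be made is C4-C9, and no bond is drawn as broken: `COc1cccc([C:4]#[N+:5][C-:1](C)[CH:3]=[CH2:9])c1>>COc1cccc([C:4]2=[N:5][C:1](C)=[CH:3][CH2:9]2)c1`. C4 is the carbon that carries the methoxyphenyl ring, and C9 is the methylene end of the vinyl group on C1. Closing C4-C9 joins the two ends of the chain C4, N5, C1, C3, C9, so a five-membered ring with one nitrogen results. In the same step C4-N5 drops from a triple to a double bond, C3-C9 drops to a single bond and C1-C3 gains double-bond character. The reactant is drawn with a positive charge on N5 and a negative charge on C1, and the product is drawn with neither. The step drawn here, read from left to right, is a 1,5-electrocyclisation of a C-vinyl nitrile ylide.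

How high is the saddle point of this closure, and how many numbers can that one saddle point carry? How far does the figure move with the kind of energy, and how far with the level of theory? The level is ωB97M-V/def2-TZVP//B3LYP-D3(BJ)/def2-SVP in the gas phase, the energies are given in electronic energy and a barrier is counted from the reactant at its lowest located minimum, unless something else is named. For the closure the calculation gives a 9.3 kcal/mol barrier at ωB97M-V/def2-TZVP//B3LYP-D3(BJ)/def2-SVP in the gas phase, in electronic energy, above the reactant at its lowest located minimum.

The kinds of energy come next, one at a time. With zero-point energy the step has an 8.7 kcal/mol barrier at ωB97M-V/def2-TZVP//B3LYP-D3(BJ)/def2-SVP in the gas phase, in electronic energy with zero-point energy, above the reactant at its lowest located minimum. Enthalpy brings an 8.1 kcal/mol barrier at ωB97M-V/def2-TZVP//B3LYP-D3(BJ)/def2-SVP in the gas phase, in enthalpy, above the reactant at its lowest located minimum. The free energy of activation is the difference in Gibbs free energy between the saddle point and the reactant, the quantity that enters the rate constant of the step. For this closure the calculation arrives at a 10.1 kcal/mol barrier at ωB97M-V/def2-TZVP//B3LYP-D3(BJ)/def2-SVP in the gas phase, in free energy (harmonic, 1 atm), above the reactant at its lowest located minimum. The treatment of the low modes is the next choice, and it yields a 9.5 kcal/mol barrier at ωB97M-V/def2-TZVP//B3LYP-D3(BJ)/def2-SVP in the gas phase, in free energy (low modes after Grimme, 1 atm), above the reactant at its lowest located minimum. The standard state comes at the end of this series, with a 10.1 kcal/mol barrier at ωB97M-V/def2-TZVP//B3LYP-D3(BJ)/def2-SVP in the gas phase, in free energy (harmonic, 1 M), above the reactant at its lowest located minimum and a 9.5 kcal/mol barrier at ωB97M-V/def2-TZVP//B3LYP-D3(BJ)/def2-SVP in the gas phase, in free energy (low modes after Grimme, 1 M), above the reactant at its lowest located minimum for the two treatments.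

What happens when the geometries stay as they are and only the single-point method changes? With the saddle point and the minima on both sides kept as optimised at B3LYP-D3(BJ)/def2-SVP, the barrier in electronic energy above the reactant at its lowest located minimum in the gas phase comes to 11.7 kcal/mol at B3LYP-D3(BJ)/def2-SVP, 11.9 kcal/mol at B3LYP/6-31G(d), 11.3 kcal/mol at B3LYP-D3(BJ)/def2-TZVP, 10.2 kcal/mol at PBE0-D3(BJ)/def2-TZVP and 9.3 kcal/mol at ωB97M-V/def2-TZVP. Each of these values can be held against the level at which the geometries were optimised. One comparison runs as follows: set against B3LYP-D3(BJ)/def2-SVP, B3LYP/6-31G(d)//B3LYP-D3(BJ)/def2-SVP moves the barrier, counted from the reactant at its lowest located minimum, by 0.2 kcal/mol: the two values count as about the same; both barriers are in electronic energy in the gas phase. A second pair stays with the same functional: set against B3LYP-D3(BJ)/def2-SVP, B3LYP-D3(BJ)/def2-TZVP//B3LYP-D3(BJ)/def2-SVP moves the barrier, counted from the reactant at its lowest located minimum, by 0.4 kcal/mol: the two values count as about the same; both barriers are in electronic energy in the gas phase. The third comparison brings in another functional: set against B3LYP-D3(BJ)/def2-SVP, PBE0-D3(BJ)/def2-TZVP//B3LYP-D3(BJ)/def2-SVP lowers the barrier, counted from the reactant at its lowest located minimum, by 1.5 kcal/mol; both barriers are in electronic energy in the gas phase.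

The path ends at the ring. The closure has a -45.3 kcal/mol reaction energy at B3LYP-D3(BJ)/def2-SVP in the gas phase, in electronic energy, between the minima at the two ends of the path. The step shows a -53.5 kcal/mol reaction energy at ωB97M-V/def2-TZVP//B3LYP-D3(BJ)/def2-SVP in the gas phase, in electronic energy, between the minima at the two ends of the path.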